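How does the hydrogen get from the methyl group of this azadiene onto nitrogen, and how high is the climb?

Let us begin with the drawing: `C/[N:1]=[C:8](C)/[CH:3]=[C:9](/c1cc(F)cc(F)c1)[CH3:5]>>C[NH:1]/[C:8](C)=[CH:3]\[C:9](c1cc(F)cc(F)c1)=[CH2:5]`. N1 carries a methyl group and is double-bonded to C8. C8 carries a second methyl group and is joined to C3, which bears one hydrogen. C3 is double-bonded to C9, and C9 carries a difluorophenyl ring as well as the methyl carbon C5, which holds H5. So H5 starts on C5 and is drawn on N1 on the right-hand side. Comparing the two sides, H5-C5 breaks and H5-N1 forms. Along the chain, C5-C9 rises to a double bond, C9-C3 drops to a single bond, C3-C8 rises to a double bond and C8-N1 drops to a single bond.

The step drawn here, read from left to right, is a [1,5] sigmatropic shift of hydrogen from a methyl group, cis to the imine carbon and facing the lone pair of nitrogen, to the nitrogen of a 1-azadiene, giving a dienamine.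

From the structures alone one would expect a concerted pericyclic shift, with H5 shared between C5 and N1 at the saddle point. The forecaster reasoned that the two bonds would change together, that the transition state would lie roughly midway and that the path would run in a single stage. Breaking a carbon-hydrogen bond on the C5 methyl group, which the forecaster mistook for unactivated though it is allylic, should be the costly part, while the imine nitrogen should make the climb easier than in an all-carbon shift. From these two arguments the forecaster judged how high the barrier would stand.

Now for the calculation: unless something else is named, an energy here is an electronic energy at B3LYP-D3(BJ)/def2-SVP in the gas phase and a barrier is counted from the minimum at the reactant end of the path. Bond orders are Wiberg bond orders in the IAO basis.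

Where does the transition state lie? The transition state is reached at 46% of the stretch of the path in which the bonds change. Take H5 between C5 and N1 at the saddle point. At 46% of the stretch of the path in which the bonds change, the electronic energy at B3LYP-D3(BJ)/def2-SVP in the gas phase is 23.2 kcal/mol above the minimum at the reactant end of the path, with H5-N1 at 1.32 Å (bond order 0.44), H5-C5 at 1.39 Å (0.45). The blind forecast that the transition state would be central holds: early or late is judged here by the bond orders: on average the two forming and breaking bonds have come 51% of their way at the transition state (early under 40%, late over 60%), which makes it central; the place on the way, in per cent of the stretch, is a second measure.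

What about the sequence of the two bonds? H5-C5 and H5-N1 are about equally far along at the transition state. The blind forecast that the two bonds would change together along the path is left without a verdict here. As for the shape of the path, the forecast that the path would run in one stage holds: along the path the bonds change in one stage.

For the height of the climb, the calculation yields a barrier that comes to 27.2 kcal/mol above the minimum at the reactant end of the path, in electronic energy at ωB97M-V/def2-TZVP//B3LYP-D3(BJ)/def2-SVP in the gas phase. Beside it stands a barrier that comes to 23.2 kcal/mol above the minimum at the reactant end of the path, in electronic energy at B3LYP-D3(BJ)/def2-SVP in the gas phase. The blind forecast of 32.0 kcal/mol for the barrier in electronic energy above the minimum at the reactant end of the path at B3LYP-D3(BJ)/def2-SVP in the gas phase came out 8.8 kcal/mol too high.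

Next, look at where H5 stands between C5 and N1. At 96% of the stretch of the path in which the bonds change, the electronic energy at B3LYP-D3(BJ)/def2-SVP in the gas phase is 7.7 kcal/mol above the minimum at the reactant end of the path, with H5-N1 at 1.02 Å (bond order 0.82), H5-C5 at 1.90 Å (0.06). From the point at 96% of that stretch the energy has 5.8 kcal/mol yet to fall to the minimum at the product end of the path. The calculation finds a reaction energy that comes to 1.9 kcal/mol between the minima at the two ends of the path, in electronic energy at B3LYP-D3(BJ)/def2-SVP in the gas phase.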